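Which bonds form and which break when an open-chain amide aldehyde rearranges? `O=[CH:8][NH:10]C[CH:9]=[O:7]>>O=[CH:8][O:7][C@H:9]1C[NH:10]1` is the first reaction of this comparison. Its bond changes can be read directly off the drawing. C9-N10 forms and O7-C8 forms, while N10-C8 breaks. O7-C9 drops to a single bond. The reactant `O=[CH:8][NH:10]C[CH:9]=[O:7]` is an open chain with two carbonyl groups. At one end stands a formamide: the formyl carbon C8 carries its own oxygen and a hydrogen and is bonded to the nitrogen N10, which bears one hydrogen. An unlabelled methylene carbon links N10 to the aldehyde carbon C9, whose oxygen is O7. In the course of the reaction the formyl group leaves nitrogen and arrives on the aldehyde oxygen, and the nitrogen bonds to the former aldehyde carbon. The product `O=[CH:8][O:7][C@H:9]1C[NH:10]1` holds a ring of three atoms, one nitrogen and two carbons. This aziridine ring consists of N10, C9 and the methylene carbon, and N10 keeps its hydrogen. C9 now bears a formate ester group through O7, and it is drawn with a defined configuration, a stereocentre that the reactant lacks. At the transition state the reacting atoms O7, C8, N10 and C9 form a ring of four atoms.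

The second reaction is `C[C@@H:2]1[C:11](=O)[O:4][CH2:12]1>>C[CH:2]=[C:11]=O.[O:4]=[CH2:12]`. Here C2-C12 breaks and O4-C11 breaks. Every change in this case is either a cleavage or a change of order. C2-C11 rises to a double bond, and C12-O4 rises to a double bond. The reactant `C[C@@H:2]1[C:11](=O)[O:4][CH2:12]1` is a lactone with a ring of four atoms. The ring runs from C2 to the carbonyl carbon C11, on to the ring oxygen O4, then to the methylene carbon C12 and back to C2. C2 carries a methyl group and a hydrogen and is a stereocentre; C11 carries the carbonyl oxygen outside the ring. Two opposite ring bonds are cut, and the ring parts into two fragments. `C[CH:2]=[C:11]=O` is methylketene, in which C2, C11 and the old carbonyl oxygen are joined by two cumulated double bonds; `[O:4]=[CH2:12]` is formaldehyde, built from C12 and O4. The stereocentre at C2 is gone. At the transition state the reacting atoms C2, C11, O4 and C12 form a ring of four atoms, and these are the ring atoms of the lactone itself.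

Read side by side, the two drawings share several features. Each begins from a single molecule built of carbon, hydrogen and oxygen, with nitrogen in addition in the first reaction. Each passes a four-atom ring of reacting atoms, and each cuts the single bond between a carbonyl carbon and a heteroatom. They differ in many respects. The first reaction builds a ring and a stereocentre; the second reaction takes a ring and a stereocentre apart. The first reaction moves an acyl group from nitrogen to oxygen within one skeleton; the second reaction has no such transfer. The first reaction consumes a carbon-oxygen double bond; the second reaction creates one, along with a carbon-carbon double bond. On molecule count and on the part of hydrogen, the second reaction turns one molecule into two, the first reaction one into one; in neither is a hydrogen among the atoms whose bonds form or break. That is one point of contrast among the many just described.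

How high is each barrier, and what does each kind of energy make of it? All barriers here stand at ωB97M-V/def2-TZVP on geometries from B3LYP-D3(BJ)/def2-SVP in the gas phase; each barrier is counted from the minimum at the reactant end of the path. Zero-point and thermal terms come from the frequencies at B3LYP-D3(BJ)/def2-SVP, at 298.15 K. The barrier of the first reaction, kind by kind, in kcal/mol: 65.6 (electronic energy), 64.8 (with zero-point energy), 64.0 (enthalpy), 66.4 (free energy, harmonic, 1 atm), 66.0 (free energy, low modes after Grimme, 1 M). The barrier of the second reaction, kind by kind, in kcal/mol: 60.7 (electronic energy), 57.0 (with zero-point energy), 57.7 (enthalpy), 56.2 (free energy, harmonic, 1 atm), 56.3 (free energy, low modes after Grimme, 1 M).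

What does the zero-point term do to each barrier? In the calculation, adding zero-point energy moves the second reaction's barrier by -3.7 kcal/mol and the first reaction's by -0.8 kcal/mol: the second reaction's step is the lower by 2.9 kcal/mol. Here from enthalpy to free energy (harmonic, 1 atm) the first reaction's barrier shifts by +2.4 kcal/mol and the second reaction's by -1.5 kcal/mol; 3.9 kcal/mol lies between the two steps, and the higher one is the first reaction's. How do the two zero-point steps stand among other computed reactions of like molecule count? For the rearrangement, -0.8 kcal/mol is the first reaction's zero-point step; the 5,363 computed reactions in which one molecule stays one have a median of -2.2 kcal/mol, with the first tenth at -3.9 kcal/mol and the last at -0.9 kcal/mol: it lies above the last. For the fragmentation, the second reaction's zero-point step, -3.7 kcal/mol, lies between the first and the last tenth of the 1,588 computed reactions in which one molecule ends as more: median -4.2 kcal/mol, first and last tenth -6.1 kcal/mol and -2.3 kcal/mol. The fifth kind of energy also changes the standard state. From 1 atm to 1 M neither free-energy barrier moves: in each reaction one species becomes one saddle point. Across the whole sequence of energies, the first reaction's barrier is the higher in both: by 4.9 kcal/mol in electronic energy and by 9.7 kcal/mol in free energy (low modes after Grimme, 1 M), a gap wider by 4.8 kcal/mol. As in 66 of 100 pairs of this kind, the reaction whose molecule ends as more has the lower zero-point step.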